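Before trusting any barrier for this step, it pays to ask what the structures themselves say. The reactant `O=[c:2]1[nH][cH:1][cH:3][o:7]1` is a ring of five atoms: the carbonyl carbon C2 carries an oxygen outside the ring and sits between the ring nitrogen and the ring oxygen O7. C1 is bonded to that nitrogen and to C3, and C3 is bonded to O7. Each of C1 and C3 bears one hydrogen.

The product `O=[C:2]1N[C@H:1]1[CH:3]=[O:7]` is a ring of three atoms, made of C2, the nitrogen and C1, with a formyl group hanging from C1. What has to happen in between? C2-C1 forms, which closes the small ring. C2-O7 breaks, which opens the old one. C3-O7 rises to a double bond, giving the aldehyde, and C1-C3 drops to a single bond. The nitrogen keeps both of its ring neighbours and its hydrogen throughout. At the saddle point the reacting atoms C1, C2, C3 and O7 form a ring of four atoms.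

The saddle point and the minima on both sides of it were optimised at B3LYP-D3(BJ)/def2-SVP in the gas phase; every other level only re-evaluates the energy on those structures. Two questions are then open. How high is the barrier of this ring contraction? And how much of the answer belongs to the molecule, how much to the level that was asked?

A convention comes before any energy: what follows is electronic energy at B3LYP-D3(BJ)/def2-SVP in the gas phase wherever nothing else is named, with each barrier counted from the minimum at the reactant end of the path.

For the climb to the four-membered arrangement, the geometry's own level yields a barrier of 61.9 kcal/mol in electronic energy above the minimum at the reactant end of the path at B3LYP-D3(BJ)/def2-SVP in the gas phase. What does the same question return elsewhere? The calculation finds a barrier of 62.1 kcal/mol in electronic energy above the minimum at the reactant end of the path at B3LYP/def2-SVP//B3LYP-D3(BJ)/def2-SVP in the gas phase. Next stands a barrier of 64.8 kcal/mol in electronic energy above the minimum at the reactant end of the path at M06-2X/def2-TZVP//B3LYP-D3(BJ)/def2-SVP in the gas phase. The remaining level returns a barrier of 63.0 kcal/mol in electronic energy above the minimum at the reactant end of the path at ωB97M-V/def2-TZVP//B3LYP-D3(BJ)/def2-SVP in the gas phase.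

Where does the path end, relative to its start? From five-membered ring to acyl aziridinone aldehyde, the optimisation level has a reaction energy of 42.6 kcal/mol in electronic energy between the minima at the two ends of the path at B3LYP-D3(BJ)/def2-SVP in the gas phase. The single points bring a reaction energy of 42.5 kcal/mol in electronic energy between the minima at the two ends of the path at B3LYP/def2-SVP//B3LYP-D3(BJ)/def2-SVP in the gas phase. Then comes a reaction energy of 42.7 kcal/mol in electronic energy between the minima at the two ends of the path at M06-2X/def2-TZVP//B3LYP-D3(BJ)/def2-SVP in the gas phase. The list closes with a reaction energy of 42.5 kcal/mol in electronic energy between the minima at the two ends of the path at ωB97M-V/def2-TZVP//B3LYP-D3(BJ)/def2-SVP in the gas phase.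

Now the sceptic's real question: by how much does the barrier differ from the value at the geometry's own level, taken level by level in the same order? Set against B3LYP-D3(BJ)/def2-SVP, B3LYP/def2-SVP//B3LYP-D3(BJ)/def2-SVP moves the barrier, counted from the minimum at the reactant end of the path, by 0.3 kcal/mol, which counts as about the same, both in electronic energy in the gas phase. Set against B3LYP-D3(BJ)/def2-SVP, M06-2X/def2-TZVP//B3LYP-D3(BJ)/def2-SVP raises the barrier, counted from the minimum at the reactant end of the path, by 3.0 kcal/mol, both in electronic energy in the gas phase. Set against B3LYP-D3(BJ)/def2-SVP, ωB97M-V/def2-TZVP//B3LYP-D3(BJ)/def2-SVP raises the barrier, counted from the minimum at the reactant end of the path, by 1.1 kcal/mol, both in electronic energy in the gas phase.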